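I start with the drawing. One molecule is `[O-:9][N+:2]#[C:4]Br`. Bromine sits on C4. C4 is joined to N2 by a triple bond, and N2 carries O9. N2 bears a formal positive charge and O9 a formal negative one. The other molecule is `C[C:5](C)=[CH:1]C(=O)N(C)C`. Its double bond is C1-C5. C1 carries one hydrogen and the dimethylamide group, joined through the carbonyl carbon. C5 carries two methyl groups.

Here is the step as drawn, with labels on the reacting atoms: `Br[C:4]#[N+:2][O-:9].CN(C)C(=O)[CH:1]=[C:5](C)C>>CN(C)C(=O)[C@H:1]1[C:4](Br)=[N:2][O:9][C:5]1(C)C`.

As drawn, from left to right, this step is a 1,3-dipolar cycloaddition of a nitrile oxide to an alkene.

I read the bonds off the two sides. C4-C1 forms. O9-C5 forms. Each end of the old double bond gets one new bond. C1-C5 drops to a single bond, and C4-N2 drops from a triple to a double bond. The product holds a five-membered ring of C1, C4, N2, O9 and C5. Bromine stays on C4, the dimethylamide group stays on C1, and both methyl groups stay on C5.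

That settles the drawing. Now I need energies. The saddle point and the minima on both sides were optimised at B3LYP-D3(BJ)/def2-SVP, and every other level here is a single point on those geometries. Three questions stand open. What does each change of level do to the barrier? How high is the barrier at each level? What reaction energy does each level give?

I fix the convention now: unless the sentence names something else, read every energy as electronic energy at B3LYP-D3(BJ)/def2-SVP in the gas phase and every barrier as measured from the separated molecules.

I take the shifts one at a time. With B3LYP-D3(BJ)/def2-SVP as the reference, B3LYP/6-31G(d)//B3LYP-D3(BJ)/def2-SVP gives a barrier, counted from the separated molecules, that is 8.1 kcal/mol higher, in electronic energy in the gas phase. Next comes the other single point. With B3LYP-D3(BJ)/def2-SVP as the reference, ωB97X-D/def2-TZVP//B3LYP-D3(BJ)/def2-SVP gives a barrier, counted from the separated molecules, that is 8.2 kcal/mol higher, in electronic energy in the gas phase.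

Those are the shifts. Now I want the barriers themselves, in the same order of levels. Level after level on the same structures (the saddle point and the minima on both sides, from B3LYP-D3(BJ)/def2-SVP), the barrier in electronic energy above the separated molecules in the gas phase reads 3.9 kcal/mol at B3LYP-D3(BJ)/def2-SVP, 12.0 kcal/mol at B3LYP/6-31G(d) and 12.1 kcal/mol at ωB97X-D/def2-TZVP.

One question remains: the energy of the product side against the two reactants. The calculation gives a reaction energy of -50.9 kcal/mol between the separate, relaxed molecules of the two sides, in electronic energy at B3LYP-D3(BJ)/def2-SVP in the gas phase. Next comes a reaction energy of -45.1 kcal/mol between the separate, relaxed molecules of the two sides, in electronic energy at B3LYP/6-31G(d)//B3LYP-D3(BJ)/def2-SVP in the gas phase. The remaining single point gives a reaction energy of -52.7 kcal/mol between the separate, relaxed molecules of the two sides, in electronic energy at ωB97X-D/def2-TZVP//B3LYP-D3(BJ)/def2-SVP in the gas phase.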